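Student: Take `CN1[CH2:8][C:2](OC(F)(F)F)=[C:4](C)[CH2:7]1>>Cn1[cH:8][c:2](OC(F)(F)F)[c:4](C)[cH:7]1.[H][H]`: how far, and which way, is the reaction energy of this step corrected?

Tutor: Start from the reactant, `C[C:4]1=[C:2](OC(F)(F)F)[CH2:8]N(C)[CH2:7]1`, a five-membered ring with one nitrogen, and that nitrogen carries a methyl group. C8 bears H8 and a second hydrogen, and C7 bears H7 and a second hydrogen. The ring double bond is C2-C4. C2, the ring neighbour of C8, carries a trifluoromethoxy group joined through its oxygen. C4, the ring neighbour of C7, carries a methyl group.

As drawn, from left to right, this step is a loss of dihydrogen from a five-membered ring (a 1,4-elimination across the ring).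

The product side holds two molecules. One is `C[c:4]1[cH:7]n(C)[cH:8][c:2]1OC(F)(F)F`, a pyrrole, in which C8 and C7 each bear one hydrogen. The other is dihydrogen, `[H][H]`, made of H8 and H7. H8-C8 breaks and C7-H7 breaks. H8-H7 is the new bond, and it joins two hydrogens that came from two different carbons of the ring. In the product ring, drawn with localised double bonds, C8-C2 rises to a double bond, C4-C7 rises to a double bond, and C2-C4 drops to a single bond.

Both reaction energies are taken between the separate, relaxed molecules of the two sides, the reactant side's energy being taken off the product side's; energies, geometries and harmonic frequencies alike come from B3LYP-D3(BJ)/def2-SVP, gas phase; throughout this class one molecule becomes two. For this step the calculation gives a reaction energy of 7.4 kcal/mol in electronic energy and of -0.4 kcal/mol with zero-point energy: its correction is -7.8 kcal/mol. Zero-point energy is what vibrations hold even at absolute zero; where one molecule splits, some of its vibrations turn into translation and rotation of the two parts, which takes from the product side's zero-point energy. Taking every class together, over 8,144 computed steps in which one molecule becomes two, none larger than 24 non-hydrogen atoms, the median correction is -3.8 kcal/mol, four in five from -5.0 kcal/mol to -2.4 kcal/mol; for any such step of a class not counted here: take 3.8 kcal/mol off its electronic reaction energy; margin 1.4 kcal/mol. In this one class 210 steps are counted: median correction -7.7 kcal/mol, four fifths of them between -8.9 kcal/mol and -7.6 kcal/mol; the step told here stands inside that range. For a further step of the class: take 7.7 kcal/mol off its electronic reaction energy to obtain the one with zero-point energy; margin 1.2 kcal/mol, as far as that range reaches from the median; the two margins come from how far the corrections scatter; the error of the level itself is in neither. Here the rule by the count of molecules yields 3.6 kcal/mol and the calculation -0.4 kcal/mol: a gap of 4.0 kcal/mol, outside that rule's margin of 1.4 kcal/mol. Worked with the class's median, 7.4 kcal/mol less 7.7 kcal/mol comes to -0.3 kcal/mol, 0.1 kcal/mol from the computed -0.4 kcal/mol, inside the class's margin of 1.2 kcal/mol; here the class's rule comes nearer.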